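In `C[C@@H:6](c1ncco1)[C:1](=O)[CH:5]=[N+:2]=[N-:3]>>C[C@@H:6](c1ncco1)[CH:5]=[C:1]=O.[N:2]#[N:3]`, the bonds to be made and broken are these: C6-C5 forms, while C6-C1 and C5-N2 break. As drawn, from left to right, this step is a Wolff rearrangement.

What is the starting molecule? `C[C@H:6]([C:1](=O)[CH:5]=[N+:2]=[N-:3])c1ncco1` is a diazo ketone. C1 is its carbonyl carbon, and it carries an oxygen and two carbon neighbours, C5 and C6. That oxygen has no label and stays on C1 in both structures.

What sits at C5? It bears one hydrogen, C1 and the diazo group. C5 is double-bonded to N2, which carries a formal positive charge, and N2 is double-bonded to N3, which carries a formal negative charge. The two charges cancel, and the molecule is neutral overall.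

What sits at C6? It bears one hydrogen, a methyl group, C1 and an oxazole ring. The ring is attached through its carbon between the ring nitrogen and the ring oxygen. This ring has five members, and none of them carries a label. C6 is a stereocentre as drawn.

Which atoms change partners? C6 leaves C1 and takes up a bond to C5, and C5 parts from N2. N2 and N3 leave as one molecule.

What is new in the products? `C[C@H:6]([CH:5]=[C:1]=O)c1ncco1` is a ketene: C1-C5 rises to a double bond, C1 now bears C5 and its oxygen, and C5 bears its hydrogen and C6. The other product, `[N:2]#[N:3]`, is molecular nitrogen, in which N2-N3 rises to a triple bond.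

Both barriers are electronic energies in the gas phase, counted from the reactant at its lowest located minimum, on geometries from B3LYP-D3(BJ)/def2-SVP. 39.3 kcal/mol at M06-2X/def2-TZVP, 35.3 kcal/mol at ωB97M-V/def2-TZVP: this step's barrier moves by -4.0 kcal/mol between the two. The class's own record, 97 steps computed alike: a median move of -4.0 kcal/mol, eight of ten from -4.3 kcal/mol to -3.7 kcal/mol: this step lies inside that span. A next step of this class computed alike: its barrier at M06-2X/def2-TZVP plus the class's median, give or take 0.3 kcal/mol, is what to expect at ωB97M-V/def2-TZVP: it held in eight of ten or more of these steps. For this step too the sum came within the allowance: 35.3 kcal/mol, 0.0 kcal/mol from its barrier at ωB97M-V/def2-TZVP.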